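In `C[C@@:8](N)(C[CH:1]=[O:6])[CH:5]=O>>C[C@@:8]1(N)C[C@H:1]1[O:6][CH:5]=O`, C8-C1 and C5-O6 have to be made and C8-C5 broken: how high is the barrier of that step, and how far can one trust a figure for it?

The bonds that change in this step: a carbon-carbon bond forms, a carbon-oxygen bond forms, a carbon-carbon bond breaks and a carbon-oxygen double bond becomes a single bond; the members of its class, steps that start from one molecule, drawn from two public data sets and recomputed here, share this pattern. The sorting looks at the changing bonds and at which of them share an atom, at nothing beyond in the molecule; the members hold up to 10 non-hydrogen atoms.

Start with the reactant, an open chain of four carbons with an aldehyde group at each end; C5 and C1 are the two aldehyde carbons. C8 stands next to C5 and has four neighbours other than hydrogen: a methyl group, an amino group, C5 and a methylene group. That methylene group links C8 to C1, whose double bond runs to O6. C5 carries one hydrogen and a doubly bound oxygen of its own.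

Now take the changes one by one. C8-C5 breaks, and that parts the aldehyde carbon C5 from C8. C8-C1 forms across the methylene group. C5-O6 forms, and C1-O6 drops to a single bond. At the saddle point the reacting atoms C8, C1, O6 and C5 form a ring of four atoms.

New in the product is a cyclopropane ring, made up of three carbons: C8, the methylene carbon and C1. C1 now bears one hydrogen and O6, and O6 bears C5, which gives a formate ester group on the ring.

The geometries come from B3LYP-D3(BJ)/def2-SVP; the barriers, electronic energies in the gas phase, count from the minimum at the reactant end of the path. +1.9 kcal/mol: by so much this step's barrier moves from M06-2X/def2-TZVP, 70.8 kcal/mol, to ωB97M-V/def2-TZVP, 72.7 kcal/mol. The class's own record, 119 steps computed alike: a median move of +0.6 kcal/mol, eight of ten from -1.3 kcal/mol to +2.0 kcal/mol: this step lies inside that span. Here the allowance outweighs the class's median move, +0.6 kcal/mol; the barrier at ωB97M-V/def2-TZVP of a next step computed alike is estimated by its barrier at M06-2X/def2-TZVP with the class's median added, give or take 1.9 kcal/mol: in the class itself that held for eight of ten or more of the steps. Left as it stands, this step's 70.8 kcal/mol at M06-2X/def2-TZVP lies 1.9 kcal/mol from its barrier at ωB97M-V/def2-TZVP; once the median is added the distance is 1.3 kcal/mol (the sum: 71.4 kcal/mol): within the allowance. This step is itself among the 119 steps counted.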